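The ring of atoms in which the bonds change can be traced in the labelled reaction `CC[C:3](C)=[N+:4]=[N-:6].C[C:8]#[C:9]Br>>CC[C@@:3]1(C)[N:4]=[N:6][C:9](Br)=[C:8]1C`. The step drawn here, read from left to right, is a 1,3-dipolar cycloaddition of a diazo compound to an alkyne. At the saddle point the reacting atoms form a ring of five atoms: C3, N4, N6, C9 and C8. The diazo compound contributes three of them, C3, N4 and N6, and the alkyne contributes the other two, C8 and C9. In the diazo compound these three atoms make a chain, drawn with a double bond from C3 to N4 and a double bond from N4 to N6. The formal positive charge stands on N4 and the formal negative charge on N6. C3 carries a methyl group and an ethyl group and bears no hydrogen. N4 and N6 carry no substituent, and N6 is the end of the chain. In the alkyne, C8 and C9 are joined by the triple bond. C8 carries a methyl group and C9 a bromine atom, so each alkyne carbon bears one substituent and neither bears hydrogen. The drawn pairing joins the carbon end of the diazo compound to the methyl-bearing alkyne carbon, and the nitrogen end to the bromine-bearing alkyne carbon. Two bonds form: C3-C8 and N6-C9. C3-N4 drops to a single bond. C8-C9 drops from a triple to a double bond. Every atom of both partners reappears in the product, where the ring closes through C3, N4, N6, C9 and C8. As drawn, the product has a double bond between N4 and N6 and carries no formal charges. The double bond between C8 and C9 keeps the methyl group on C8 and the bromine atom on C9. C3 now has four single bonds, to the methyl group, the ethyl group, N4 and C8, and the product is drawn with one configuration at this centre. Beside the new bond C3-C8 stand three groups: the methyl and ethyl groups on C3 and the methyl group on C8. Beside the new bond N6-C9 stands one substituent, the bromine atom on C9. At B3LYP-D3(BJ)/def2-SVP in the gas phase: electronic energies, counted from the complex of the two partners; a bond's progress is the share made of its change in Wiberg bond order between the path's two ends. This step's barrier is 15.0 kcal/mol and its reaction energy -56.3 kcal/mol. The saddle point in numbers: C3-C8 2.39 Å (bond order 0.24) and N6-C9 2.31 Å (bond order 0.23). There the two forming bonds have come 23% of their way on the mean; in its class, 233 steps computed alike, the median is 27% and eight of ten lie between 23% and 30%: this step lies at the lower edge of that span, within a point of its end. These steps split at their median reaction energy, -44.0 kcal/mol: the more downhill half has its saddle points at a median of 25%, the other half at 28%: in this class the bonds have come less far at the saddle points of the more downhill steps; this step is of the more downhill half. Three classes computed alike, in the order of their median reaction energies, each with that median and with the median of how far the bonds have come at its saddle points: this step's own class, 233 steps: -44.0 kcal/mol, 27%; 90 steps of the kind a [3,3]-sigmatropic rearrangement of an allylic imidate to an amide (the Overman type): -19.1 kcal/mol, 45%; 508 steps of the kind a [1,5]-sigmatropic hydrogen shift: -3.4 kcal/mol, 49%. On a next step of this step's class allow for 4 points to either side of the class's median: eight of ten or more of its steps lie within that; less far the more downhill that next step is.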